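Two arrows go up on the board: `C=[C:3]=[C:7](C)[N:5](C)[C:9](N)=O>>C=[C:3]([C:9](N)=O)/[C:7](C)=[N:5]/C` is the first reaction, and `N[C:4]1([C:8]2(O)C[CH:10]2[CH3:1])C[NH:6]1>>N/[C:4](C[NH2:6])=[C:8](\O)C[CH:10]=[CH2:1]` is the second reaction. We begin with the bonds that form or break in each. Take the first reaction. One bond forms here, C9-C3, and one bond breaks, C9-N5. Now take the second reaction. One bond forms here too, N6-H1, and three bonds break: C1-H1, C10-C8 and N6-C4. Those lists are where we start, and now we put molecules around them.

Go back to the first reaction and read its left-hand structure along the chain. A terminal methylene carbon is double-bonded to C3, and C3 is double-bonded to C7, so we have two cumulated double bonds, an allene, with C3 at its centre. C7 carries a methyl group and N5. N5 carries a methyl group of its own and C9, which gives N5 three carbon neighbours and no hydrogen. C9 is a carbonyl carbon that also bears an amino group. With N5 and that amino nitrogen on one carbonyl carbon, the unit around C9 is a urea. No ring appears anywhere in the structure.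

Now the right-hand structure. C9 still has its oxygen and its amino group, but its third neighbour is C3 where it used to be N5. The whole carbamoyl unit has shifted from nitrogen to carbon, and the urea has become a primary amide. Two other bonds stay in place and change their order. C7-N5 rises to a double bond. C7-C3 drops to a single bond. The allene is gone. In its place we find an imine, with a methyl group on C7 and a methyl group on N5, and right beside it the terminal methylene, still double-bonded to C3. C3 and C7 each end up in a double bond, and the two double bonds lie on neighbouring carbons. The atoms that take part are C3, C7, N5 and C9, and at the transition state they form a ring of four atoms.

The left-hand structure of the second reaction has rings in it, two of them, each of three atoms. One ring is an aziridine: C4, a methylene carbon and N6, with one hydrogen on N6. C4 also bears an amino group. The other ring is a cyclopropane: C8, a methylene carbon and C10. C8 bears a hydroxyl group. C10 bears one hydrogen and a methyl group, and the carbon of that methyl group is C1. H1 is one of the three hydrogens on C1. The single bond C8-C4 joins the two rings, and neither C4 nor C8 carries a hydrogen.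

On the right-hand side both rings are open. With C10-C8 broken, the old cyclopropane has become a chain: C8, then the methylene carbon, then C10. With N6-C4 broken, the old aziridine has become a chain too: C4, then the methylene carbon, then N6. The former H1 now stands on N6, and N6 is the nitrogen of a primary amine with two hydrogens and one carbon neighbour. C10-C1 rises to a double bond. C1, which began as a methyl carbon, ends as a terminal methylene, and C10 has become a vinyl carbon; the chain on C8 is an allyl group. C8-C4 rises to a double bond. That double bond carries the hydroxyl group on C8 and the amino group on C4, and the product is an enol and an enamine in one. The atoms H1, C1, C10, C8, C4 and N6 are the reacting atoms, and at the transition state they form a ring of six atoms.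

Now we hold the two arrows side by side. Each structure on the board contains six carbons, two nitrogens and one oxygen. Each arrow has one structure on its left and one on its right, and each ends with a terminal methylene in a carbon-carbon double bond. Each also breaks a bond between carbon and nitrogen. The differences are plain on the board as well. The first reaction runs on an open chain and shifts a group of heavy atoms; the second reaction opens two rings and shifts a hydrogen. In the first reaction every bond to hydrogen stays as drawn. Atom by atom along the changing bonds, one or more of the bonds that form or break in the second reaction end at a hydrogen atom, in the first reaction none does; both start from one molecule and end as one; the two are paired because their electronic barriers lie within 5.0 kcal/mol, their heavy atoms within three, they share no molecule and are not of one class.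

Each barrier is counted from the minimum at the reactant end of the path; all stand at ωB97M-V/def2-TZVP on geometries from B3LYP-D3(BJ)/def2-SVP in the gas phase. Zero-point and thermal terms come from a frequency calculation at B3LYP-D3(BJ)/def2-SVP, at 298.15 K. The barrier of the first reaction, kind by kind, in kcal/mol: 50.2 (electronic energy), 48.1 (with zero-point energy), 48.1 (enthalpy), 48.3 (free energy, harmonic, 1 atm), 48.1 (free energy, low modes after Grimme, 1 M). For the second reaction, in kcal/mol: 50.4 in electronic energy, 45.9 with zero-point energy, 45.9 as an enthalpy, 46.1 as a free energy (harmonic, 1 atm), 46.0 as a free energy (low modes after Grimme, 1 M).

On the left of each arrow stands a single structure. Moving the standard state from 1 atm to 1 M leaves both free-energy barriers as they are: in each reaction one species goes in and one saddle point comes out. The low modes' treatment after Grimme moves the first reaction's barrier by about -0.1 and the second's by about -0.1 kcal/mol in the last step, apart from the standard state.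

The two barriers, within 1.0 kcal/mol of each other in electronic energy, lie 2.1 kcal/mol apart in free energy (low modes after Grimme, 1 M), the first reaction's the higher. Step by step, the first reaction's barrier less the second's changes by +2.4 with zero-point energy, by 0.0 on the way to enthalpy, by 0.0 on the way to free energy and by -0.1 kcal/mol in the last step: together +2.3 kcal/mol, from -0.2 kcal/mol in electronic energy to +2.1 kcal/mol in free energy (low modes after Grimme, 1 M); a plus raises the first reaction's barrier against the second's. No other step moves the gap as far as zero-point energy does; in 74 of every 100 pairs of this kind (a hydrogen at the changing bonds in one reaction alone; both from one molecule to one) drawn as this one is, computed alike, in which one step leads at all, the same step leads. With zero-point energy the second reaction's barrier changes by -4.5 and the first reaction's by -2.1 kcal/mol: the lower step, by 2.4 kcal/mol, is the second reaction's.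

C1-H1 sits in the methyl group on C10, on the cyclopropane ring of the second reaction's left-hand structure. The first reaction has ten modes above 2,500 cm-1 in the reactant and ten at the saddle point; the second has twelve and eleven; in both the first count equals the number of bonds to hydrogen atoms; in the second reaction one bond to hydrogen breaks, C1-H1, and one such mode is missing at the saddle point; in the first reaction none breaks and none is missing. Of the two zero-point steps the modes above 2,500 cm-1 give -0.3 in the first reaction and -4.8 kcal/mol in the second, 4.5 kcal/mol apart, the lower in the second reaction; all other modes together give -1.8 in the first and +0.3 kcal/mol in the second. In our pair of reactions, as in 79 of 100 pairs of this kind, the reaction with a hydrogen among the atoms whose bonds form or break has the lower zero-point step; this share is counted over all pairs of the kind, and asks only which zero-point step is the lower. Stretches of bonds to hydrogen make up the modes above 2,500 cm-1; the second reaction's saddle point has one such stretch fewer than the reactant, that of the bond to hydrogen that breaks, and that stretch's zero-point energy comes off the barrier; the modes above 2,500 cm-1 put 4.5 kcal/mol between the two zero-point steps, and all other modes together take back 2.1 kcal/mol of it.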